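In `C[CH2:9][O:6][CH2:1][N:7]=O>>[O:6]=[CH2:1].C[CH2:9][N:7]=O`, C9-N7 has to form, C9-O6 has to break and C1-N7 has to break. The class of this step gathers steps that start from one molecule, drawn from two public data sets and recomputed alike, in each of which, as here, a carbon-nitrogen bond forms, a carbon-nitrogen bond breaks, a carbon-oxygen bond breaks and a carbon-oxygen single bond becomes a double bond. The sorting looks at the changing bonds and at which of them share an atom, at nothing beyond in the molecule; the members hold up to 10 non-hydrogen atoms. The reactant, `C[CH2:9][O:6][CH2:1][N:7]=O`, is an open chain, uncharged as drawn, with the ether oxygen O6 between two methylene carbons. One of them, C9, belongs to an ethyl group: it bears two hydrogens and a methyl group, and its only heteroatom neighbour is O6. The other, C1, bears two hydrogens and stands between O6 and N7. N7 is the nitrogen of a nitroso group, with a single bond to C1 and a double bond to the terminal oxygen. The migrating ethyl group starts on O6 and ends on N7. At the saddle point the reacting atoms C9, O6, C1 and N7 form a ring of four atoms. Two molecules come out of the step. In formaldehyde, `[O:6]=[CH2:1]`, C1-O6 rises to a double bond, and C1 bears only its two hydrogens beside O6. In nitrosoethane, `C[CH2:9][N:7]=O`, the new bond is C9-N7, and N7 bears the ethyl group in place of the methylene carbon. The geometries come from B3LYP-D3(BJ)/def2-SVP; the barriers, electronic energies in the gas phase, count from the minimum at the reactant end of the path. At B3LYP-D3(BJ)/def2-SVP this step's barrier is 54.1 kcal/mol, at ωB97M-V/def2-TZVP 61.2 kcal/mol: a move by +7.1 kcal/mol. The 128 steps of its class computed alike show +1.0 kcal/mol in the median for that change, eight of ten between -1.4 kcal/mol and +4.9 kcal/mol: this step lies over the upper end of that span. The class's median move, +1.0 kcal/mol, is smaller than the allowance, so it is the allowance that counts; what carries over to a next step computed alike is the barrier at B3LYP-D3(BJ)/def2-SVP plus the class's median, with an allowance of 3.9 kcal/mol, as an estimate of the barrier at ωB97M-V/def2-TZVP: in the class itself that held for eight of ten or more of the steps. 7.1 kcal/mol is this step's miss with nothing added, 6.1 kcal/mol its miss with the median added (54.1 kcal/mol gives 55.1 kcal/mol, against 61.2 kcal/mol at ωB97M-V/def2-TZVP); the second is outside the allowance. The 128 steps counted include this step.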